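`CC(=O)O/[CH:4]=[CH:6]/[CH:2]=[CH2:9].C/[CH:3]=[CH:8]/C#N`

Six carbon atoms make up the ring of reacting atoms at the saddle point: C4, C6, C2 and C9 of the diene `C=C/C=C/OC(C)=O`, and C3 and C8 of the alkene `C/C=C/C#N`. With its labels the reaction is written `CC(=O)O/[CH:4]=[CH:6]/[CH:2]=[CH2:9].C/[CH:3]=[CH:8]/C#N>>CC(=O)O[C@H:4]1[CH:6]=[CH:2][CH2:9][C@@H:8](C#N)[C@@H:3]1C`. In the diene, C4 bears the acetoxy group and C9 is the methylene end. In the alkene, C3 bears the methyl group and C8 the cyano group. Two bonds form: C9-C8 closes between the methylene end and the carbon with the cyano group, and C4-C3 closes between the carbon with the acetoxy group and the carbon with the methyl group. Inside the diene, C9-C2 drops to a single bond and C6-C4 drops to a single bond, while C2-C6 rises to a double bond. In the alkene, C8-C3 drops to a single bond. The product `CC(=O)O[C@H]1C=CC[C@@H](C#N)[C@@H]1C` is a cyclohexene with three neighbouring stereocentres, and the saddle point that was located is the endo one.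

The saddle point and the minima on both sides were optimised at B3LYP-D3(BJ)/def2-SVP in the gas phase; each of the four other levels enters as a single point on those geometries. How high is the barrier of this step, and by how much does the number differ when the level is exchanged? On the convention, what follows is electronic energy at B3LYP-D3(BJ)/def2-SVP in the gas phase wherever nothing else is named, with each barrier counted from the separated molecules.

The shifts are taken with the second functional before the rest, in its two basis sets. With the basis set kept, in electronic energy in the gas phase, the change from B3LYP-D3(BJ)/def2-SVP to PBE0-D3(BJ)/def2-SVP//B3LYP-D3(BJ)/def2-SVP lowers the barrier, counted from the separated molecules, by 1.5 kcal/mol. With the other basis set, in electronic energy in the gas phase, the change from B3LYP-D3(BJ)/def2-SVP to PBE0-D3(BJ)/def2-TZVP//B3LYP-D3(BJ)/def2-SVP raises the barrier, counted from the separated molecules, by 1.1 kcal/mol. For the third functional, in electronic energy in the gas phase, the change from B3LYP-D3(BJ)/def2-SVP to M06-2X/def2-TZVP//B3LYP-D3(BJ)/def2-SVP raises the barrier, counted from the separated molecules, by 5.2 kcal/mol. For the fourth, in electronic energy in the gas phase, the change from B3LYP-D3(BJ)/def2-SVP to ωB97M-V/def2-TZVP//B3LYP-D3(BJ)/def2-SVP raises the barrier, counted from the separated molecules, by 5.8 kcal/mol.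

The barriers themselves come next. At the geometry's own level the saddle point stands at a barrier of 15.9 kcal/mol in electronic energy above the separated molecules at B3LYP-D3(BJ)/def2-SVP in the gas phase. The single points then yield a barrier of 14.4 kcal/mol in electronic energy above the separated molecules at PBE0-D3(BJ)/def2-SVP//B3LYP-D3(BJ)/def2-SVP in the gas phase. The same functional in the other basis set yields a barrier of 17.0 kcal/mol in electronic energy above the separated molecules at PBE0-D3(BJ)/def2-TZVP//B3LYP-D3(BJ)/def2-SVP in the gas phase. The third functional places a barrier of 21.1 kcal/mol in electronic energy above the separated molecules at M06-2X/def2-TZVP//B3LYP-D3(BJ)/def2-SVP in the gas phase. The list closes with a barrier of 21.7 kcal/mol in electronic energy above the separated molecules at ωB97M-V/def2-TZVP//B3LYP-D3(BJ)/def2-SVP in the gas phase.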